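Written with its atom labels, the step is `COc1cccc([C:4]([C:1](C)=[CH2:7])=[N+:5]=[N-:8])c1>>COc1cccc([C:4]2=[C:1](C)[CH2:7][N:8]=[N:5]2)c1`. The step drawn here, read from left to right, is a 1,5-electrocyclisation of a vinyldiazo compound to a 3H-pyrazole. The bond that has to be made is C7-N8, between the outer nitrogen of the diazo group and the methylene end of the alkene, and no bond is drawn as broken outright. C7-C1 drops to a single bond, and C1-C4 rises to a double bond. The carbon-nitrogen bond at C4 is drawn double in the reactant and single in the product. The reactant is an open-chain diazo compound: C4 is the diazo carbon, N5 the inner nitrogen with a formal positive charge, N8 the outer nitrogen with a formal negative charge, and C1 and C7 make up the alkene attached to C4. The product is a single molecule of the same atoms, with a five-membered ring that contains two adjacent nitrogen atoms and bears no formal charge. Of the reacting atoms, C7 is a methylene group on both sides, with two hydrogens and no substituent. C1 carries a methyl group. C4 carries a phenyl ring with a methoxy group in the meta position.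

The class is one in which one molecule becomes another; a reaction energy here is the product side's energy less the reactant side's, taken between the reactant and the product, each at its lowest located minimum; energies, geometries and harmonic frequencies alike come from B3LYP-D3(BJ)/def2-SVP, gas phase; 298.15 K, every species an ideal gas at 1 atm. This step's reaction energy: -11.1 kcal/mol in electronic energy, -9.0 kcal/mol in free energy; the correction is +2.1 kcal/mol. By itself the entropy term is +1.6 kcal/mol: no molecule is gained or lost, so little free motion is traded for vibration or back; zero-point energy and thermal enthalpy make up the other +0.5 kcal/mol of the correction. Class aside, over 14,077 computed steps in which one molecule becomes another, none larger than 26 non-hydrogen atoms, the corrections have their median at 0.0 kcal/mol; -1.7 kcal/mol to +2.8 kcal/mol holds four in five; where no class is known, nothing is added to the electronic reaction energy; keep a margin of 2.8 kcal/mol. Set apart as this class, 97 counted steps show a median correction of +1.8 kcal/mol, with +1.0 kcal/mol to +2.4 kcal/mol for four in five; this step's own correction lies inside that range. For a further step of the class: add 1.8 kcal/mol to its electronic reaction energy to obtain the one in free energy; margin 0.8 kcal/mol, that range's farthest reach from its median; such a margin covers the correction alone and says nothing of how accurate either reaction energy is. Worked on this step, the rule by the count of molecules keeps -11.1 kcal/mol; computed: -9.0 kcal/mol; 2.1 kcal/mol apart, inside the count's margin of 2.8 kcal/mol. By the class's rule the estimate is -11.1 kcal/mol plus 1.8 kcal/mol, or -9.3 kcal/mol: a gap of 0.3 kcal/mol to the computed -9.0 kcal/mol, inside that rule's margin of 0.8 kcal/mol; on this step the class's rule is the closer of the two.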